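Which bonds have to be made and broken, label by label, in `C[CH2:7][N:3]1[CH2:2][C@H:6]1CO>>C[CH2:7][C@H:6](CO)[N:3]=[CH2:2]`? A carbon-carbon bond forms, a carbon-carbon bond breaks, a carbon-nitrogen bond breaks and a carbon-nitrogen single bond becomes a double bond: this pattern the step shares with the other members of its class, steps that start from one molecule, all from two public data sets, all recomputed alike. For the class it counts which bonds change and which of them share an atom, nothing else in the molecule; no member has more than 10 non-hydrogen atoms.

Which atoms carry these changes? C7-C6 forms. C2-C6 and C7-N3 break. N3-C2 rises to a double bond.

What does the reactant look like around those atoms? It is an aziridine, a saturated three-membered ring of N3, C2 and C6. N3 carries an ethyl group through its methylene carbon C7, whose other carbon neighbour is a methyl group, and N3 bears no hydrogen. C2 is the methylene of the ring. C6 is the ring's stereocentre, drawn with a defined configuration, and it bears one hydrogen and a hydroxymethyl group, whose hydroxyl oxygen stands one carbon away from C6.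

What do the reacting atoms make at the saddle point? C7, C6, C2 and N3 form a ring of four atoms there.

What is new in the product? The molecule is now open-chain: C6 bears the ethyl group through C7, and N3 and C2 make an imine with C2 as its methylene end. N3 now has two neighbours, C2 and C6. Reactant and product are neutral isomers.

Barriers from the minimum at the reactant end of the path, in electronic energy, in the gas phase, on geometries optimised at B3LYP-D3(BJ)/def2-SVP. From M06-2X/def2-TZVP to ωB97M-V/def2-TZVP this step's barrier goes from 94.9 kcal/mol to 93.6 kcal/mol: by -1.3 kcal/mol. In its class, 162 steps computed alike, the same change comes to -0.3 kcal/mol in the median and to between -1.4 kcal/mol and +1.0 kcal/mol in eight of ten: this step lies inside that span. A small median move, -0.3 kcal/mol: the allowance is what to mind; the barrier at ωB97M-V/def2-TZVP of a next step computed alike is estimated by its barrier at M06-2X/def2-TZVP with the class's median added, give or take 1.3 kcal/mol: of the steps counted, eight of ten or more bear that out. This step's own barriers, 94.9 kcal/mol at M06-2X/def2-TZVP and 93.6 kcal/mol at ωB97M-V/def2-TZVP, differ by 1.3 kcal/mol; with the median added the sum reads 94.6 kcal/mol and misses by 1.0 kcal/mol: within the allowance. This step belongs to the 162 steps counted.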